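`CCC[C@H:5]1[CH2:4][C:6](=O)[O:9]1>>CCC[CH:5]=[CH2:4].O=[C:6]=[O:9]`

`O=[C:6]1[CH2:4][C@H:5](c2ccc(Br)cc2)[O:9]1>>O=[C:6]=[O:9].Brc1ccc([CH:5]=[CH2:4])cc1`

As drawn, from left to right, either reaction is a loss of carbon dioxide from a beta-lactone ([2+2] cycloreversion to an alkene).

What stays the same in both reactions is the reacting core: a four-membered ring of C4, C5, C6 and O9. C4 is a methylene carbon, C5 bears one hydrogen and the varied group, C6 is the carbonyl carbon, and O9 is the ring oxygen, bonded to C5 and C6. C5 is drawn as a stereocentre in each reactant. In the same step of each reaction, C4-C6 breaks and C5-O9 breaks, which opens the ring across two opposite sides. C4-C5 rises to a double bond. O9-C6 rises to a double bond as well. The one change between the reactions is the group on C5: the propyl member has a three-carbon chain there, and the 4-bromophenyl member has a benzene ring with bromine para to the point of attachment. This group sits directly on a reacting atom: C5 is one end of the C5-O9 bond that breaks. The products are carbon dioxide, made up of C6, O9 and the carbonyl oxygen, and an alkene with C4 as its methylene end and C5 bearing the propyl group in the propyl member or the 4-bromophenyl group in the 4-bromophenyl member.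

Which barrier is the lower is said only for gaps over 1.0 kcal/mol; the level B3LYP-D3(BJ)/def2-SVP and the gas phase apply to every barrier here; the zero of both barriers is the reactant at its lowest located minimum; no structure is optimised anew for the other kind of energy: geometries and harmonic frequencies are those of B3LYP-D3(BJ)/def2-SVP; 298.15 K and 1 atm, ideal gas, are the conditions of the free energies.

In electronic energy, the propyl member has a barrier of 36.0 kcal/mol and the 4-bromophenyl member one of 32.0 kcal/mol: the 4-bromophenyl member has the lower barrier, by 4.0 kcal/mol.

The barriers in free energy are 32.6 kcal/mol for the propyl member and 29.1 kcal/mol for the 4-bromophenyl member; between the two lies a gap of 3.5 kcal/mol, the 4-bromophenyl member being the lower.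

With the change of the kind of energy the propyl member's barrier moves by -3.4 kcal/mol and the 4-bromophenyl member's by -2.9 kcal/mol; the gap between the two, counted as the 4-bromophenyl member's barrier less the propyl member's, changes from -4.0 kcal/mol to -3.5 kcal/mol, by 0.5 kcal/mol.

Taking the counted pairs of the class together, 196 pairs of 106 reactions, 3.1 kcal/mol is the median size of a barrier's move and 0.3 kcal/mol that of a gap's; eight of ten gaps move by 0.7 kcal/mol or less; of the 151 pairs whose gap is called in electronic energy, the order in free energy is the same in 142, the reverse in none and too close to call in 9; the count takes in this pair too.

Turning to a further pair of the class, the gap in free energy is usually found within 0.7 kcal/mol of the gap in electronic energy; against a gap's 0.3 kcal/mol, a barrier's own median move is 3.1 kcal/mol: twice as much or more; these numbers leave aside how near the harmonic treatment comes to the truth.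

For this pair the gap's move is 0.5 kcal/mol: within the 0.7 kcal/mol that covers eight cases of ten; and the order stands: the lower barrier is the 4-bromophenyl member's in electronic energy and in free energy.

How often such an estimate holds was counted on some computed cases of the class; for further cases it may hold less often.

B3LYP-D3(BJ)/def2-SVP puts the electronic barriers too low: on the same geometries ωB97M-V/def2-TZVP gives 40.5 kcal/mol for the propyl member and 39.2 kcal/mol for the 4-bromophenyl member. In free energy, by the same corrections as above, they become 37.1 kcal/mol for the propyl member and 36.3 kcal/mol for the 4-bromophenyl member, so there the two barriers are too close to rank.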